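Every bond and every stereocentre stays the same on both sides of the step you are about to follow. Look first at `c1c2c(nc(n2Cc2cc[c:7]([cH:6]c2)[C:5]([N:4]2[CH2:1]C[C@H]([CH2:3]2)N(C)C)=[O:2])C)ccc1`, molecule A, where the carbonyl carbon C5 carries O2, the benzene carbon C7 and the pyrrolidine nitrogen N4. Then look at `C(=O)(C)OCC1CS([C@@H]2[C@@H](OC)C(=O)N2[C:8]=1[C:12]([N:11]1[CH2:13]COC[CH2:9]1)=[O:10])(=O)=O`, molecule B, where the carbonyl carbon C12 carries O10, the alkene carbon C8 and the morpholine nitrogen N11. The step, each time, is a rotation around the carbon-nitrogen bond of a tertiary amide. You can see the likeness at once: in each drawing the nitrogen sits in a saturated ring and holds a pair of ring methylene groups, C1 and C3 in molecule A, C9 and C13 in molecule B. The neural network potential OrbMol v2 gave the structures and energies. Now for the contrast at the moving part: C7 belongs to a benzene ring, whereas C8 is bonded to the nitrogen of a lactam and belongs to a sulfone ring. The pyrrolidine bears a dimethylamino group, and the morpholine holds a ring oxygen. Out at the edges, molecule A carries a benzimidazole on a methylene link, and molecule B carries a methoxy group and an acetate. The molecules differ in more than the groups next to the axis.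

Which ring carbon keeps company with O2 in molecule A? The side of O2 of molecule A is held by C3 before the turn and by C1 after the turn. The dihedral angle O2-C5-N4-C1 of molecule A is about 160° before the turn, 55° at the saddle point and about -5° after the turn, and the torsion O2-C5-N4-C3 of molecule A is about 5° before the turn, -60° in the transition structure and about -160° after the turn. What happens to the axis itself? C5-N4 of molecule A is 1.36 Å before the turn, 1.44 Å in the transition state and 1.36 Å after the turn. And the nitrogen? Before the turn the total of the bond angles around N4 of molecule A is 357°, at the transition state about 325°, after the turn 357°. At the transition state C3 and C1 of molecule A straddle the carbonyl plane and lean toward O2. Now check the carbonyl carbon's other bonds: C5-C7 of molecule A moves from 1.50 Å through 1.49 Å in the transition state to 1.50 Å, and C5-O2 of molecule A moves from 1.22 Å through 1.21 Å at the saddle to 1.22 Å. Does the benzene ring stay still? C7-C5 of molecule A turns as well on the way, and the tilt about C7-C5, counted from flat, of molecule A goes from about 45° before the turn to about 0° at the transition state and to about 55° after the turn. Numbers mean gas-phase electronic energy, measured from the starting form. You face a 14.7 kcal/mol barrier for molecule A. A single starting conformer stands behind each barrier. The end of molecule A lies at 0.3 kcal/mol against the start, which counts as level. The potential approximates ωB97M-V with def2-TZVPD.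

And in molecule B? C13 and C9 of molecule B trade places: C13 is on the side of O10 before the turn, C9 after the turn. C12-N11 of molecule B moves from 1.34 Å through 1.42 Å at the saddle to 1.36 Å. C8-C12 of molecule B turns as well on the way. The climb now demands a 20.1 kcal/mol barrier for molecule B. The second minimum of molecule B sits 6.2 kcal/mol above the first. Each molecule has one located saddle point here, and more may exist. Set the drawings side by side once again and take the final reading. From molecule A to molecule B the barrier goes up by 5.4 kcal/mol.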